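`CC(C)(C)/[C:4](=[N:1]\C)[N:8]=[N+:6]=[N-:9]>>CC(C)(C)[c:4]1[n:1](C)[n:9][n:6][n:8]1`

`C/[N:1]=[C:4](\c1cccnc1)[N:8]=[N+:6]=[N-:9]>>C[n:1]1[c:4](-c2cccnc2)[n:8][n:6][n:9]1`

Each of the two reactions drawn here, read from left to right, is an azide-tetrazole ring closure.

The tert-butyl member and the 3-pyridyl member share the same reacting core. In each, C4 carries a double bond to N1, and N1 carries a methyl group. C4 also holds a single bond to N8, the start of a chain of three nitrogens, N8, N6 and N9, drawn with a positive charge on N6 and a negative charge on N9. The one new bond is N1-N9, which joins the end atom of that chain to the methyl-bearing nitrogen. No bond breaks as drawn. N1-C4 and N6-N8 drop to single bonds, and C4-N8 rises to a double bond. The product in each case is a neutral tetrazole: a five-membered ring of one carbon and four nitrogens, with the methyl group on a ring nitrogen.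

The one group that differs stands on C4. In the tert-butyl member it is a tert-butyl group, bound through a carbon that carries three methyl groups. In the 3-pyridyl member it is a six-membered ring with one nitrogen, bound through a ring carbon with one carbon between it and that nitrogen. C4 is not an end of the new bond, but it is joined directly to N1, which is one, so the group sits next to the new bond.

Both kinds of energy rest on the geometries computed at B3LYP-D3(BJ)/def2-SVP, and the harmonic frequencies are computed there too; which barrier is the lower is said only for gaps over 1.0 kcal/mol; both members' barriers are counted from the reactant at its lowest located minimum; the numbers compared are barriers at B3LYP-D3(BJ)/def2-SVP in the gas phase; the free energies are for 298.15 K, each molecule taken as an ideal gas at 1 atm.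

In electronic energy, the tert-butyl member has a barrier of 11.7 kcal/mol and the 3-pyridyl member one of 13.0 kcal/mol; the gap is 1.3 kcal/mol, and the lower barrier is the tert-butyl member's.

In free energy the calculation gives 11.9 kcal/mol for the tert-butyl member and 13.3 kcal/mol for the 3-pyridyl member; the gap is 1.4 kcal/mol, and the lower barrier is the tert-butyl member's.

Between electronic energy and free energy the two barriers move by +0.2 kcal/mol (the tert-butyl member) and +0.3 kcal/mol (the 3-pyridyl member): the gap (the 3-pyridyl member's barrier less the tert-butyl member's) goes from +1.3 kcal/mol to +1.4 kcal/mol and so moves by 0.1 kcal/mol.

Across 442 counted pairs of 386 reactions in this class, a gap moves by 0.1 kcal/mol in the median where a barrier moves by 0.3 kcal/mol (sizes alone), and by 0.3 kcal/mol or less in eight pairs of ten; the order that is called in electronic energy, in 85 pairs, stands in free energy in 82, is turned round in none and is too close to call in 3; this pair is among those counted.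

When a further pair of the class is taken up, what the gap is in electronic energy serves as the estimate in free energy, and eight of ten stay within 0.3 kcal/mol of that; the barriers themselves move at least twice as far: 0.3 kcal/mol in the median against 0.1 kcal/mol; these numbers leave aside how near the harmonic treatment comes to the truth.

This pair's own move of the gap, 0.1 kcal/mol, lies within the 0.3 kcal/mol that covers eight cases of ten; the tert-butyl member has the lower barrier in electronic energy and in free energy alike: the order holds.

How often such an estimate holds was counted on some computed cases of the class; for further cases it may hold less often.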